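The bonds to be made and broken carry their atom labels in the reaction as drawn: `O[CH:7]=[O:6].C/[CH:4]=[C:8](/C)N>>C[C@H:4]1[C@@H:7](O)[O:6][C@@:8]1(C)N`. What changes in this step is this: a carbon-carbon bond forms, a carbon-oxygen bond forms, a carbon-carbon double bond becomes a single bond and a carbon-oxygen double bond becomes a single bond; the class of this step holds steps that start from two molecules, taken from a public data set and computed anew, that share one pattern of such changes with it. The sorting looks at the changing bonds and at which of them share an atom, at nothing beyond in the molecules; the members hold up to 10 non-hydrogen atoms.

Two new bonds have to be made, C4-C7 and C8-O6, and nothing is cut outright: C8-C4 drops to a single bond and C7-O6 drops to a single bond. One partner is formic acid. Its carbon, C7, carries one hydrogen, a hydroxyl group and the doubly bonded oxygen O6. The other partner is a small enamine, an alkene with an amino group on one end. Of its two alkene carbons, C8 carries that amino group and a methyl group, while C4 carries a methyl group and one hydrogen. At the saddle point the reacting atoms C4, C7, O6 and C8 form a ring of four atoms. The product is an oxetane: a four-membered ring of three carbons and one oxygen, with a hydroxyl group and a hydrogen on C7 and the amino and methyl groups on C8, and all three ring carbons are stereocentres as drawn.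

Counted from the separated molecules: electronic energies, gas phase, geometries from B3LYP-D3(BJ)/def2-SVP throughout. This step's barrier is 35.6 kcal/mol at B3LYP-D3(BJ)/def2-SVP and 35.5 kcal/mol at ωB97M-V/def2-TZVP: it moves by -0.1 kcal/mol. Over 193 steps of the class, computed alike, that change has a median of +1.0 kcal/mol; its middle eight tenths run from -0.5 kcal/mol to +3.1 kcal/mol: this step lies inside that span. Here the allowance outweighs the class's median move, +1.0 kcal/mol; for a next step computed alike expect the barrier at ωB97M-V/def2-TZVP within 2.1 kcal/mol of its barrier at B3LYP-D3(BJ)/def2-SVP plus the class's median: of the steps counted, eight of ten or more bear that out. 0.1 kcal/mol is this step's miss with nothing added, 1.1 kcal/mol its miss with the median added (35.6 kcal/mol gives 36.6 kcal/mol, against 35.5 kcal/mol at ωB97M-V/def2-TZVP); the second is within the allowance; for this one step adding the median widens the miss. This step is itself among the 193 steps counted.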